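On seeing `N#Cc1ccc([N:9]=[N+:1]=[N-:5])cc1.CN(C)[CH:6]=[CH2:4]>>CN(C)[C@H:6]1[N:9](c2ccc(C#N)cc2)[N:1]=[N:5][CH2:4]1`, the forecaster thought of a chain of three nitrogen atoms meeting a carbon-carbon double bond. The step drawn here, read from left to right, is a 1,3-dipolar cycloaddition of an azide to an alkene. Partner A is `N#Cc1ccc([N:9]=[N+:1]=[N-:5])cc1`, which bears N1, N5 and N9, and partner B is `[CH2:4]=[CH:6]N(C)C`, which bears C4 and C6.

What can be read straight from the drawing? N9 carries the benzene ring, with the cyano group at the opposite corner of that ring. N5 is the free end of the nitrogen chain. C6 carries the dimethylamino group and C4 is the methylene end. Two bonds form, N9-C6 and N5-C4, and the product holds a ring of five atoms: N9, N1, N5, C4 and C6.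

Which new bond should lead? The forecaster reasoned that the cyano group would pull density out of the azide and lower its empty orbital. It reasoned that the dimethylamino group would push density onto C4. The filled orbital of partner B should then meet the empty orbital of partner A. To the forecaster, N5 was the most electrophilic end of the azide and C4 the nucleophilic carbon of partner B. N5-C4 should therefore form well ahead of N9-C6. N9-C6 should stay long and largely unformed at the saddle point. The forecaster guessed a length for each of the two contacts, with N9-C6 the longer.

How hard should the step be? The forecaster reasoned that a well-matched pair and a very nucleophilic partner B should favour the climb from the complex. It expected the forming ring and the lost conjugation of partner B to keep the barrier from being any lower. It guessed a single figure for the free-energy barrier above the complex.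

Where on the path should the saddle point lie? The forecaster expected an exergonic step that would form two sigma bonds at the expense of two pi bonds. It concluded that the saddle point should lie before the midpoint of the path, with only the leading bond substantially developed.

How far apart do the reacting atoms stand at the saddle point? The optimised transition state has N5-C4 at 1.97 Å at the transition state. The forecast of 2.05 Å for N5-C4 came out 0.08 Å too long, which counts as a hit. The other new bond stands as N9-C6 at 2.53 Å. The forecast of 2.55 Å for N9-C6 came out 0.02 Å too long, which counts as a hit. For scale, the finished ring has N5-C4 at 1.47 Å at the product end of the path and N9-C6 at 1.49 Å.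

How far have the bonds come in electronic terms? Here bond orders are Wiberg bond orders in the IAO basis and charges are IAO charges, at B3LYP-D3(BJ)/def2-SVP. The bond order of N5-C4 at the transition state, 0.48, is larger than that of N9-C6, 0.14. N5-C4 stands at 48% of its change in bond order at the transition state, and N9-C6 stands at 15% of its change in bond order. The two forming bonds have made 31% of their change in bond order on average. The same structure has a C6-C4 bond order of 1.39, an N9-N1 bond order of 1.33 and an N1-N5 bond order of 2.00. The step also carries a synchronicity of 0.48 at the transition state. The blind forecast that the transition state would be early holds: the saddle point is early. The path has a single stage, and along the path N5-C4 changes before N9-C6.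

What do the two molecules offer each other? Partner A has the HOMO of partner A at -6.9 eV at B3LYP-D3(BJ)/def2-SVP and the LUMO of partner A at -2.1 eV at B3LYP-D3(BJ)/def2-SVP. Partner B has the HOMO of partner B at -5.3 eV at B3LYP-D3(BJ)/def2-SVP and the LUMO of partner B at 1.1 eV at B3LYP-D3(BJ)/def2-SVP. The gap from the HOMO of partner A to the LUMO of partner B at B3LYP-D3(BJ)/def2-SVP, 8.0 eV, is larger than the gap from the HOMO of partner B to the LUMO of partner A at B3LYP-D3(BJ)/def2-SVP, 3.2 eV. In the charges, partner B has given up 0.37 e of charge at the transition state, and partner A has taken up 0.37 e of charge at the transition state.

What remains is the cost of the step. For the energies, unless something else is named, an energy here is a free energy (low modes after Grimme, 1 atm) at ωB97M-V/def2-TZVP on geometries from B3LYP-D3(BJ)/def2-SVP in the gas phase and a barrier is counted from the complex of the two partners. It takes 24.1 kcal/mol of electronic energy to distort partner A into its transition-state shape at B3LYP-D3(BJ)/def2-SVP in the gas phase. The figure for the other molecule is 6.0 kcal/mol of electronic energy to distort partner B into its transition-state shape at B3LYP-D3(BJ)/def2-SVP in the gas phase. Against these stands an electronic interaction energy of -25.8 kcal/mol between the two distorted partners at the transition state at B3LYP-D3(BJ)/def2-SVP in the gas phase. Over the whole step the calculation has a reaction energy that comes to -17.1 kcal/mol between the minima at the two ends of the path, in free energy (low modes after Grimme, 1 atm) at ωB97M-V/def2-TZVP//B3LYP-D3(BJ)/def2-SVP in the gas phase. One figure for the climb is a 4.4 kcal/mol barrier above the separated molecules, in electronic energy at B3LYP-D3(BJ)/def2-SVP in the gas phase. The other is a 19.5 kcal/mol barrier above the complex of the two partners, in free energy (low modes after Grimme, 1 atm) at ωB97M-V/def2-TZVP//B3LYP-D3(BJ)/def2-SVP in the gas phase. The blind forecast of 16.0 kcal/mol for the barrier in free energy (low modes after Grimme, 1 atm) above the complex of the two partners at ωB97M-V/def2-TZVP//B3LYP-D3(BJ)/def2-SVP in the gas phase came out 3.5 kcal/mol too low.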